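`C[N+:5](=[CH2:1])[CH-:10]/[CH:2]=[C:7](/c1ccccc1F)[CH3:8]`

The bonds to be made and broken are H8-C1, which forms, and H8-C8, which breaks, in the reaction `C[N+:5](=[CH2:1])[CH-:10]/[CH:2]=[C:7](/c1ccccc1F)[CH3:8]>>C[N:5]([CH3:1])/[CH:10]=[CH:2]\[C:7](c1ccccc1F)=[CH2:8]`. As drawn, from left to right, this step is a [1,6] shift of hydrogen from a methyl group, cis to the dipole on the far carbon of the vinyl group, to the methylene end of a vinyl azomethine ylide, giving an N-methyl-1-aminodiene. The reactant carries a formal positive charge on N5 and a formal negative charge on C10. N5 bears a methyl group, is double-bonded to the methylene carbon C1 and is single-bonded to C10. C10 bears one hydrogen and is bonded to C2, and C2 is double-bonded to C7. C7 carries an ortho-fluorophenyl group and the methyl carbon C8, which holds H8. The path of the shift runs along the chain C8, C7, C2, C10, N5, C1. In the same step, N5-C1 drops to a single bond, C7-C2 drops to a single bond, C2-C10 rises to a double bond and C8-C7 rises to a double bond. The product has no formal charges: C1 is a second methyl group on N5, C8 is a terminal methylene on C7, and N5 and C7 stand cis across the new C2-C10 double bond as drawn. On geometries from B3LYP-D3(BJ)/def2-SVP throughout: electronic energies in the gas phase, with barriers from the reactant at its lowest located minimum. The barrier of this step: 9.1 kcal/mol at B3LYP/def2-SVP; 7.3 kcal/mol at B3LYP-D3(BJ)/def2-SVP; the move, -1.8 kcal/mol. The moves of 127 steps computed alike in its class have the median -1.5 kcal/mol; eight of ten moves range from -2.2 kcal/mol to -0.2 kcal/mol: this step lies inside that span. The barrier at B3LYP-D3(BJ)/def2-SVP of a next step computed alike is estimated by its barrier at B3LYP/def2-SVP with the class's median added, give or take 1.3 kcal/mol: no fewer than eight of ten counted steps lay within the allowance. Left as they are, this step's two barriers are 1.8 kcal/mol apart; once the median is added the distance is 0.3 kcal/mol (the sum: 7.6 kcal/mol): within the allowance. The 127 steps counted include this step.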